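Notes on one step, for later. The forecaster could see the structures, the bonds that change, the level, the medium and what was asked. It could see no energy, no length, no bond order and no charge from the calculation.

The step as drawn: `CC(C)[C@H:7]([CH:9]=[CH2:4])[N+:8](C)(C)[O-:6]>>CC(C)/[CH:7]=[CH:9]/[CH2:4][O:6][N:8](C)C`.

The step drawn here, read from left to right, is a [2,3]-Meisenheimer rearrangement of an allylic amine oxide.

Reading the left side: C7 bears an isopropyl group, N8 and the double bond C4-C9, with C4 as the terminal carbon. N8 carries two methyl groups and O6, with a formal plus on N8 and a formal minus on O6. On the right side those formal charges are gone, and O6 sits between C4 and N8. So C4-O6 forms and C7-N8 breaks. C4-C9 drops to a single bond, C9-C7 rises to a double bond, and that new double bond is drawn trans.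

The forecaster reasoned that C7 would take on some positive character while C7-N8 stretched. It reasoned that the isopropyl group on C7 should stabilise that character, which would loosen the breaking bond and lower the barrier somewhat. The forecaster thought that O6 could approach the terminal carbon C4 easily. The forecaster judged that both partial bonds should be long and comparable at the transition state. It reasoned that C7-N8 should be a bit more advanced than C4-O6 because N8 would readily release C7. The forecaster assumed that both bonds would be stretched by roughly similar amounts from their equilibrium values. It expected a downhill step, and it reasoned that the energy released should pull the saddle toward the reactant only moderately. The forecaster concluded that the transition state should be central.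

Now the calculation. What follows is electronic energy with zero-point energy at ωB97X-D/def2-TZVP on geometries from B3LYP-D3(BJ)/def2-SVP in the gas phase, with each barrier counted from the reactant at its lowest located minimum, wherever nothing else is named.

How high is the climb? The calculation gives a 16.5 kcal/mol barrier in electronic energy with zero-point energy above the reactant at its lowest located minimum at ωB97X-D/def2-TZVP//B3LYP-D3(BJ)/def2-SVP in the gas phase.

The blind forecast of 21.0 kcal/mol for the barrier in electronic energy with zero-point energy above the reactant at its lowest located minimum at ωB97X-D/def2-TZVP//B3LYP-D3(BJ)/def2-SVP in the gas phase proved 4.5 kcal/mol too high.

The path ends at the product, with a reaction energy of -15.6 kcal/mol in electronic energy with zero-point energy between the reactant and the product, each at its lowest located minimum at ωB97X-D/def2-TZVP//B3LYP-D3(BJ)/def2-SVP in the gas phase.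

What does the top of the climb look like? The transition state carries a single imaginary frequency of 115i cm-1. C4-O6 makes up 68% of the stretching of the two forming and breaking bonds in the imaginary mode.

Next, the two distances, one bond at a time. The bond that breaks shows C7-N8 measuring 1.58 Å at the reactant end of the path and C7-N8 measuring 2.09 Å at the transition state.

The forecast of 2.20 Å for C7-N8 proved 0.11 Å too long, which counts as a hit.

The optimised structures give the bond that forms C4-O6 measuring 1.42 Å at the product end of the path, against C4-O6 measuring 2.37 Å at the transition state.

The forecast of 2.05 Å for C4-O6 proved 0.32 Å too short. The two bonds are stretched less evenly than the forecaster assumed, with C4-O6 further from its equilibrium length than C7-N8.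

Distances alone leave the electrons out, so bond orders and charges come next. By bond order is meant the Wiberg bond order in the IAO basis, by charge the IAO charge, at B3LYP-D3(BJ)/def2-SVP.

O6 is the atom to watch on the charge side, and it shows O6 with a charge of -0.71 e at the reactant end of the path and O6 with a charge of -0.51 e at the transition state. The two bonds drawn as forming and breaking stand at a C4-O6 bond order of 0.22 and a C7-N8 bond order of 0.40. The carbon chain from C4 through C9 to C7 has a C4-C9 bond order of 1.65 and a C9-C7 bond order of 1.31.

How far have the bonds come? C4-O6 has covered 22% of the way to its product bond order, and C7-N8 has covered 52% of the way to its product bond order. The two forming and breaking bonds have made 37% of their change in bond order on average, with a synchronicity of 0.58 at the transition state.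

The blind forecast that the transition state would be central does not hold: the transition state is early.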